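`COC(=O)C[C:9](=[CH2:7])[CH2:8][B-:4](F)(F)[N+:2](C)=[CH2:5]`

C7-C5 has to form and C8-B4 has to break in `COC(=O)C[C:9](=[CH2:7])[CH2:8][B-:4](F)(F)[N+:2](C)=[CH2:5]>>COC(=O)C[C:9]([CH2:7][CH2:5][N:2](C)[B:4](F)F)=[CH2:8]`. The step drawn here, read from left to right, is a transfer of the allyl group from boron to the imine carbon within the adduct of an allylborane with an imine, over a ring of six, giving an aminoborane. In the reactant, B4 bears a formal negative charge and four substituents: two fluorines, the methylene carbon C8 and N2. N2 bears a formal positive charge and, besides B4, carries a methyl group and a double bond to the methylene carbon C5. C8 is joined to C9, and C9 carries a double bond to the terminal methylene carbon C7. The third substituent on C9 is a methylene group that links it to a methyl ester. The atoms C5, N2, B4, C8, C9 and C7 make an open chain, and its two ends, C5 and C7, are the carbons that join. C9-C8 rises to a double bond, while C7-C9 and N2-C5 each drop to a single bond. The product carries no formal charge: C8 is now a terminal methylene carbon, N2 bears the methyl group, B4 and C5, and B4 bears two fluorines and N2. Both barriers are electronic energies in the gas phase, counted from the reactant at its lowest located minimum, on geometries from B3LYP-D3(BJ)/def2-SVP. Between M06-2X/def2-TZVP and ωB97M-V/def2-TZVP this step's barrier moves by +0.7 kcal/mol: from 9.3 kcal/mol to 10.0 kcal/mol. The median move among 192 steps of its class computed alike is +0.9 kcal/mol; eight of ten moves range from +0.5 kcal/mol to +1.2 kcal/mol: this step lies inside that span. What carries over to a next step computed alike is the barrier at M06-2X/def2-TZVP plus the class's median, with an allowance of 0.4 kcal/mol, as an estimate of the barrier at ωB97M-V/def2-TZVP: it held in eight of ten or more of these steps. With no median added, this step's two barriers, 9.3 kcal/mol and 10.0 kcal/mol, are 0.7 kcal/mol apart; the sum with the median, 10.2 kcal/mol, is 0.2 kcal/mol off, within the allowance. The 192 steps counted include this step.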